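Four bonds have to change in `CO[C:4]1=[N:8][C@H:3](C[Si](C)(C)C)[CH2:9]1>>CO[C:4](/[N:8]=[CH:3]\C[Si](C)(C)C)=[CH2:9]`: C9-C3, C9-C4, N8-C3 and C4-N8. Of these, C9-C3 breaks, and no new bond forms between atoms that were apart in the starting material. One molecule goes in and one comes out, with every atom still in place, so this is a plain ring opening.

The starting material as drawn is a four-membered ring of three carbons and one nitrogen. Going round it, C4 carries the methoxy group and a double bond to N8. N8 has a single bond to C3. C3 carries one hydrogen and a trimethylsilylmethyl side chain, and it is the one stereocentre in the drawing. C9 is a methylene joined to both C3 and C4.

Now cut the ring at C9-C3 and see what the two freed ends have to do. C9 keeps its two hydrogens and stays attached to C4, and C9-C4 rises to a double bond. That gives a terminal methylene on the carbon that bears the methoxy group. On the other end, N8-C3 rises to a double bond. C4-N8 drops to a single bond, which keeps nitrogen at its usual count of bonds. The product is an open chain running C9, C4, N8, C3, with double, single and double bonds in that order. In it, C3 bears one hydrogen, the side chain and a double bond to N8, and the stereocentre of the starting material is gone. The methoxy group stays on C4 and the side chain stays on C3. Both structures are drawn neutral, with no formal charge on any atom.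

How high is the barrier to this ring opening?

Energies are electronic, at B3LYP-D3(BJ)/def2-SVP; the barrier is counted from the minimum at the reactant end of the path; each number in a solvent rests on single points at the gas-phase geometries and is set against the gas phase; 0.5 kcal/mol or less counts as about the same. The calculation gives this ring opening a barrier of 39.5 kcal/mol in the gas phase. In the conductor-like model acetonitrile lowers the barrier by 0.5 kcal/mol and toluene lowers it by 0.3 kcal/mol: both count as about the same as in the gas phase. In SMD acetonitrile raises the barrier by 0.2 kcal/mol and toluene raises it by 0.6 kcal/mol: the first counts as about the same as in the gas phase. Between the conductor-like model and SMD the barrier differs most for toluene: by 0.9 kcal/mol, SMD's being the higher. Charges are IAO charges. The labelled atoms are the ring atoms C3, C4, N8 and C9 of the starting material as drawn: C9-C3 breaks, C9-C4 and N8-C3 each rise to a double bond, and C4-N8 drops to a single bond. The labelled atoms bear 0.16 e more charge, whatever its sign, at the transition state than at the reactant end of the path. Of every 100 steps computed alike whose labelled atoms bear over 0.10 e more charge, signs aside, at the transition state, acetonitrile in the conductor-like model lowers the barrier in 64, leaves it about the same in 21 and raises it in 15: this step is one of the 21 with about the same barrier; in SMD acetonitrile leaves this step's barrier about the same.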